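Let us write the step on the board and read it slowly. `C[C:7]#[N+:2][C-:10](C1CC1)[CH:5]=[C:6](C)[CH3:3]>>C/[CH:7]=[N:2]/[C:10](C1CC1)=[CH:5]\[C:6](C)=[CH2:3]` We begin on the left, at the atoms that carry the charges. C7 bears a methyl group and is triple-bonded to N2, and N2 carries the formal positive charge. The other neighbour of N2 is C10, which carries the formal negative charge. C10 also bears a cyclopropyl group and the vinyl carbon C5. C5 holds one hydrogen and a double bond to C6. C6 bears two methyl groups, and C3 is the carbon of one of them. H3 is one of the three hydrogens on C3. Counting along the chain from C3, we pass C6, C5, C10 and N2 and then reach C7.

As drawn, from left to right, this step is a [1,6] shift of hydrogen from a methyl group, cis to the dipole on the far carbon of the vinyl group, to the nitrile carbon of a C-vinyl nitrile ylide, giving a 2-azatriene.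

On the right of the arrow, the former H3 stands on C7, C3 is a methylene end, and N2 and C10 carry no formal charge. The cyclopropyl group is drawn alike on both sides, and so is the methyl group on C7. Reading the two sides against each other, H3-C3 breaks and H3-C7 forms. Along the chain, C3-C6 rises to a double bond, C6-C5 drops to a single bond, C5-C10 rises to a double bond and N2-C7 drops from a triple to a double bond.

We need two conventions on the board as well. Throughout, energies are given in electronic energy at B3LYP-D3(BJ)/def2-SVP in the gas phase and a barrier is counted from the minimum at the reactant end of the path, unless something else is named. By bond order is meant the Wiberg bond order in the IAO basis.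

Where on the path does the transition state lie? 62% of the stretch of the path in which the bonds change lies before the transition state. And how does it rank by the bonds themselves: early, central or late? Early or late is judged here by the bond orders: on average the two forming and breaking bonds have come 42% of their way at the transition state (early under 40%, late over 60%), which makes it central; the place on the way, in per cent of the stretch, is a second measure. The path runs in one stage.

Now we put our finger on H3-C7 and H3-C3. Once 62% of the stretch of the path in which the bonds change lies behind, the electronic energy at B3LYP-D3(BJ)/def2-SVP in the gas phase has come to 10.2 kcal/mol above the minimum at the reactant end of the path; H3-C7 measures 1.44 Å (bond order 0.39), H3-C3 measures 1.30 Å (0.54).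

How high does the path reach? The climb comes out as a 10.2 kcal/mol barrier in electronic energy above the minimum at the reactant end of the path at B3LYP-D3(BJ)/def2-SVP in the gas phase. Beside it we write a 13.7 kcal/mol barrier in electronic energy above the minimum at the reactant end of the path at ωB97M-V/def2-TZVP//B3LYP-D3(BJ)/def2-SVP in the gas phase.

We move along the path and read H3-C7 and H3-C3 once more. Once 98% of the stretch of the path in which the bonds change lies behind, the electronic energy at B3LYP-D3(BJ)/def2-SVP in the gas phase has come to 6.0 kcal/mol below the minimum at the reactant end of the path; H3-C7 measures 1.10 Å (bond order 0.87), H3-C3 measures 1.99 Å (0.05). At 98% of that stretch the path is not yet at its end: the energy there lies 13.8 kcal/mol above the minimum at the product end of the path. The step as a whole comes out with a reaction energy of -19.8 kcal/mol in electronic energy between the minima at the two ends of the path at B3LYP-D3(BJ)/def2-SVP in the gas phase.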